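`Cc1cc(-c2ccco2)c[n:1]c1.C[C:9](=[O:6])[O:4][OH:7]`

Start with what sits around the two reacting centres. In the pyridine, N1 has a ring carbon bearing only hydrogen on each side, and the methyl group and the furan ring each sit on the next ring carbon along. In the peracid, O7 carries H7 and is joined to O4. O4 sits on C9, which also bears the carbonyl oxygen O6 and a methyl group. The reaction as drawn is `Cc1cc(-c2ccco2)c[n:1]c1.C[C:9](=[O:6])[O:4][OH:7]>>Cc1cc(-c2ccco2)c[n+:1]([O-:7])c1.C[C:9]([OH:6])=[O:4]`. The step drawn here, read from left to right, is an oxidation of a pyridine at nitrogen to its N-oxide by a peracid. Four bonds are marked in the drawing: N1-O7 forms, H7-O6 forms, O7-H7 breaks and O7-O4 breaks.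

From these structures, the forecaster reasoned that the lone pair on N1 would attack O7 along the weak oxygen-oxygen bond. It assumed that H7 would pass to O6 in the same move. The forecaster thought that the methyl and furyl groups would make N1 slightly more nucleophilic. It expected them to push the barrier slightly below that of plain pyridine. The forecaster reasoned that the acetyl group would polarise the oxygen-oxygen bond and make O7 electrophilic. For the energy of the whole step, the forecaster reasoned that a weak oxygen-oxygen single bond would be traded for a strong nitrogen-oxygen bond. It also expected the new carboxylic acid to add to the gain.

So how high is the climb? What follows is electronic energy at ωB97M-V/def2-TZVP on geometries from B3LYP-D3(BJ)/def2-SVP in the gas phase, with each barrier counted from the separated molecules, wherever nothing else is named. The calculation gives a barrier that comes to 22.2 kcal/mol above the separated molecules, in electronic energy at ωB97M-V/def2-TZVP//B3LYP-D3(BJ)/def2-SVP in the gas phase. The blind forecast of 15.0 kcal/mol for the barrier in electronic energy above the separated molecules at ωB97M-V/def2-TZVP//B3LYP-D3(BJ)/def2-SVP in the gas phase proved 7.2 kcal/mol too low.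

The separated molecules are one starting point. The complex of the two partners, the minimum at the reactant end of the path, is another. The same saddle point also carries a barrier that comes to 31.4 kcal/mol above the complex of the two partners, in electronic energy at ωB97M-V/def2-TZVP//B3LYP-D3(BJ)/def2-SVP in the gas phase. The gap between the two zeros has a number of its own. Counted from the complex of the two partners the barrier in electronic energy at B3LYP-D3(BJ)/def2-SVP in the gas phase is 14.8 kcal/mol higher than counted from the separated molecules. One caution: in a basis of this size each partner borrows the other's basis functions once the two are close, which lowers the complex and the transition state by a few kcal/mol against the separated molecules (basis-set superposition).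

Now for the same geometries with other methods on top. On the geometries optimised at B3LYP-D3(BJ)/def2-SVP, the saddle point's and those of the minima on both sides, the barrier in electronic energy above the separated molecules in the gas phase comes to 11.4 kcal/mol at B3LYP-D3(BJ)/def2-SVP, 14.1 kcal/mol at B3LYP/6-31G(d), 24.7 kcal/mol at M06-2X/6-31G(d), 15.1 kcal/mol at PBE0-D3(BJ)/def2-SVP and 22.2 kcal/mol at ωB97M-V/def2-TZVP. Each of these can also be set against the number from the optimisation itself. With B3LYP-D3(BJ)/def2-SVP as the reference, B3LYP/6-31G(d)//B3LYP-D3(BJ)/def2-SVP gives a barrier, counted from the separated molecules, that is 2.7 kcal/mol higher, in electronic energy in the gas phase. Next, with B3LYP-D3(BJ)/def2-SVP as the reference, PBE0-D3(BJ)/def2-SVP//B3LYP-D3(BJ)/def2-SVP gives a barrier, counted from the separated molecules, that is 3.7 kcal/mol higher, in electronic energy in the gas phase. And for the third, with B3LYP-D3(BJ)/def2-SVP as the reference, M06-2X/6-31G(d)//B3LYP-D3(BJ)/def2-SVP gives a barrier, counted from the separated molecules, that is 13.3 kcal/mol higher, in electronic energy in the gas phase.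

That leaves where the step leads. The path shows a reaction energy of -32.1 kcal/mol between the minima at the two ends of the path, in electronic energy at B3LYP-D3(BJ)/def2-SVP in the gas phase. The same ends show a reaction energy of -28.7 kcal/mol between the minima at the two ends of the path, in electronic energy at ωB97M-V/def2-TZVP//B3LYP-D3(BJ)/def2-SVP in the gas phase. The free molecules show a reaction energy of -21.7 kcal/mol between the separate, relaxed molecules of the two sides, in electronic energy at ωB97M-V/def2-TZVP//B3LYP-D3(BJ)/def2-SVP in the gas phase. The blind forecast of -47.0 kcal/mol for the reaction energy in electronic energy between the separate, relaxed molecules of the two sides at ωB97M-V/def2-TZVP//B3LYP-D3(BJ)/def2-SVP in the gas phase proved 25.3 kcal/mol too low.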